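`O=[S:8]1(=O)[CH2:5][CH:9]=[CH:2][C@@H:1]1c1cccc(Cl)c1`

Start with what hangs on the ring. The reactant is a cyclic sulfone: S8 carries two oxygens and is part of a five-membered ring with four carbons. On one side of S8 stands C5, a plain methylene. On the other side stands C1, which bears one hydrogen and a chlorophenyl group, with the chlorine meta to the bond that joins that group to the ring. The two carbons on sulfur are therefore different: one carries an aryl group, the other carries hydrogens alone. C9 and C2 make up the far side of the ring and share its one carbon-carbon double bond, with C2 next to C1 and C9 next to C5. C1 is also a stereocentre as drawn.

The reaction as drawn is `O=[S:8]1(=O)[CH2:5][CH:9]=[CH:2][C@@H:1]1c1cccc(Cl)c1>>O=[S:8]=O.Clc1cccc(/[CH:1]=[CH:2]/[CH:9]=[CH2:5])c1`.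

Reading from left to right, the ring is gone. Sulfur leaves as free sulfur dioxide with both its oxygens, and the four carbons remain as an open chain: a diene with the chlorophenyl group at C1 and a methylene end at C5. Two bonds have to break, C1-S8 and C5-S8, and no bond forms between atoms that were apart. The remaining changes lie in the carbon chain: C5-C9 rises to a double bond, C2-C1 rises to a double bond, and C9-C2 drops to a single bond. The stereocentre is gone in the product, where C1 is an alkene carbon and the C2-C1 double bond is drawn trans. The chlorophenyl group comes through untouched. So how high is the barrier to this extrusion?

Each number in a solvent rests on single points at the gas-phase geometries, in electronic energy at B3LYP-D3(BJ)/def2-SVP, and is set against the gas phase; the barrier is counted from the minimum at the reactant end of the path; up to 0.5 kcal/mol counts as about the same. The calculation finds a barrier of 15.7 kcal/mol in the gas phase for this extrusion. The step takes in one molecule and sends out two. With the conductor-like model, acetonitrile raises the barrier by 1.1 kcal/mol; toluene raises it by 0.7 kcal/mol. With SMD, acetonitrile raises the barrier by 0.9 kcal/mol; toluene raises it by 0.3 kcal/mol: the second counts as about the same as in the gas phase. The conductor-like model and SMD lie within 0.5 kcal/mol of each other in the barrier, for each solvent. By charge is meant the IAO charge. The labelled atoms as drawn are C1, C2, C9, C5 and S8: the C1-S8 and C5-S8 bonds break, C5-C9 and C2-C1 rise to double bonds, and C9-C2 drops to a single bond. The labelled atoms bear 0.58 e less charge, whatever its sign, at the transition state than at the reactant end of the path. Take 100 steps computed alike whose labelled atoms bear over 0.10 e less charge, signs aside, at the transition state: acetonitrile in the conductor-like model lowers the barrier in 31 of them, leaves it about the same in 35 and raises it in 34; this step is among the 34 with the higher barrier; in SMD acetonitrile raises this step's barrier. This step's gas-phase barrier is better taken from ωB97M-V/def2-TZVP, which on the same geometries gives 29.4 kcal/mol.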